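What do the two reacting bonds look like at the transition state of this step? Here it is, as drawn, with the substrate on the left beside the phenoxide: `Clc1ccc(OCc2nnc(-c3cccn[c:7]3[Cl:5])o2)cc1.c1cc[c:6]([O-:3])cc1>>Clc1ccc(OCc2nnc(-c3cccn[c:7]3[O:3][c:6]3ccccc3)o2)cc1.[Cl-:5]`. The change drawn is an attack by an anion at an aromatic carbon that bears a halogen.

Now read the labels with me. In the substrate, C7 stands in a six-membered ring that holds one nitrogen, and you can see that this nitrogen is bonded directly to C7. C7 also carries Cl5. Its other ring neighbour bears a five-membered ring with two nitrogens and one oxygen, and that ring is linked through a methylene and an oxygen to a chlorinated benzene ring. The chlorine on that benzene ring has no label, and as drawn none of its bonds changes. The phenoxide brings O3, which bears the negative charge and is bonded to C6 of its own benzene ring.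

What has to change? C7-O3 forms and C7-Cl5 breaks, and Cl5 comes off as chloride. A word on terms: the charges and the Wiberg bond orders were taken from GFN2-xTB. Now ask yourself three things. How long are the two bonds at the transition state? What are their bond orders there? Which partner gives up charge?

Take the bond that must go: the computation shows C7-Cl5 of length 1.74 Å at the path's start. The saddle point shows lengths of 1.85 Å for C7-O3 and 1.79 Å for C7-Cl5 at the saddle point. For the oxygen, compare C7-O3 at 1.36 Å at the product end.

And the bond orders? The saddle point carries a C7-O3 bond order of 0.46 at the saddle, beside a C7-Cl5 bond order of 0.90. O3 has one other bond, to C6 of its own ring, and there you find a C6-O3 bond order of 1.23.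

Which partner gives? The phenoxide has given up charge at the saddle point, and the substrate has taken up charge at the transition state.

So how large is the barrier, and where does the step finish? A convention now: barriers count from the two partners' complex, as gas-phase electronic energy, save where noted. Both energies and geometries come from a neural network potential named OrbMol v2. For this step you get a 16.3 kcal/mol barrier. The step closes with a -17.9 kcal/mol reaction energy between the minima at either end, with the products together as one complex. The path was traced from a single starting conformer. The potential approximates ωB97M-V in def2-TZVPD. To agree with DFT on similar steps, the energy of the saddle point was lowered by three tenths of a kcal/mol.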